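Reading this the way I read any scheme, I look at what hangs on the reacting carbons. The ketene `O=[C:9]=[CH:2]Br` carries a bromine and a hydrogen on C2, and C2 is double-bonded to C9, which is double-bonded to its own oxygen. The aldehyde `[O:7]=[CH:4]C1OCCO1` has one hydrogen on C4, a double bond from C4 to O7, and next to C4 a ring carbon that lies between the two oxygens of a five-membered ring. The step as drawn is `O=[C:9]=[CH:2]Br.C1COC([CH:4]=[O:7])O1>>O=[C:9]1[C@H:2](Br)[C@@H:4](C2OCCO2)[O:7]1`. The step drawn here, read from left to right, is a [2+2] cycloaddition of a ketene with a carbonyl compound to a beta-lactone. The product `O=[C:9]1[O:7][C@H:4](C2OCCO2)[C@H:2]1Br` is built on a four-membered ring of C9, C2, C4 and O7. Two new bonds make that ring: C2-C4 forms between the two carbons, and C9-O7 forms between the central carbon of the ketene and the aldehyde oxygen. No bond is gone outright: C2-C9 drops to a single bond, and C4-O7 drops to a single bond. C2 and C4 are drawn with defined stereochemistry in the product.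

The two levels differ in how the energy is computed, not in the structures: the geometries are those of B3LYP-D3(BJ)/def2-SVP; a reaction energy is the difference between the separate, relaxed molecules of the two sides; all energies are electronic energies in the gas phase. This step's reaction energy reads -42.1 kcal/mol at B3LYP-D3(BJ)/def2-SVP and -35.7 kcal/mol at B3LYP-D3(BJ)/def2-TZVP; that is a shift of +6.4 kcal/mol. For this class (383 counted steps), the shift has its median at +6.3 kcal/mol; +5.4 kcal/mol to +7.4 kcal/mol holds eight of ten; among those counted, this step lies inside that span. For a further step of this class, its reaction energy at B3LYP-D3(BJ)/def2-SVP plus 6.3 kcal/mol stands for the one at B3LYP-D3(BJ)/def2-TZVP, with a margin of 1.1 kcal/mol, that span's farthest reach from its median; that margin is on the change of level alone. Applied to this step, the rule turns -42.1 kcal/mol into -35.8 kcal/mol (plus 6.3 kcal/mol); the calculation at B3LYP-D3(BJ)/def2-TZVP has -35.7 kcal/mol, 0.1 kcal/mol away, inside the margin.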